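`C[N+:1](C)([CH2:4][CH3:5])[CH-:7]C1CC1`

Nitrogen N1 carries a formal positive charge and four carbon substituents: two methyl groups, an ethyl group bound through C4, and C7. C7 carries a formal negative charge, one hydrogen and a three-membered carbon ring. The outer end of the ethyl group is C5, a methyl carbon, and one of its hydrogens is H5.

The step as drawn is `C[N+:1](C)([CH2:4][CH3:5])[CH-:7]C1CC1>>[CH2:5]=[CH2:4].C[N:1](C)[CH2:7]C1CC1`. Across the arrow, H5-C7 forms, H5-C5 breaks and C4-N1 breaks, and C5-C4 rises to a double bond. H5 passes from C5 to C7 inside one molecule, the two carbons C4 and C5 leave as ethene, and N1 stays bound to C7 and both methyl groups. The step drawn here, read from left to right, is an alpha',beta elimination of a free ammonium ylide over five centres, the ylide carbon taking the beta hydrogen, giving an alkene and a tertiary amine.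

The drawing settles which bonds change. It leaves open what the crossing costs, and how much that figure depends on the level. The saddle point and the minima on both sides were optimised at B3LYP-D3(BJ)/def2-SVP, and every other level named here is a single point on those geometries. How high does this saddle point stand at each level? Read every energy as electronic energy at B3LYP-D3(BJ)/def2-SVP in the gas phase unless the sentence names something else, and every barrier as measured from the reactant at its lowest located minimum.

Begin with the level of the geometry itself. The crossing from reactant to products has a 5.8 kcal/mol barrier above the reactant at its lowest located minimum, in electronic energy at B3LYP-D3(BJ)/def2-SVP in the gas phase. The single point with the same basis set gives a 5.5 kcal/mol barrier above the reactant at its lowest located minimum, in electronic energy at B3LYP/def2-SVP//B3LYP-D3(BJ)/def2-SVP in the gas phase. The next single point gives a 6.7 kcal/mol barrier above the reactant at its lowest located minimum, in electronic energy at B3LYP-D3(BJ)/def2-TZVP//B3LYP-D3(BJ)/def2-SVP in the gas phase. Two further levels remain, each with a functional and a basis set of its own. One of them gives a 14.5 kcal/mol barrier above the reactant at its lowest located minimum, in electronic energy at ωB97M-V/def2-TZVP//B3LYP-D3(BJ)/def2-SVP in the gas phase. The other gives a 12.8 kcal/mol barrier above the reactant at its lowest located minimum, in electronic energy at ωB97X-D/6-311+G(d,p)//B3LYP-D3(BJ)/def2-SVP in the gas phase.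

Now the other end of the path: how far apart do the two sides lie, taken as separate molecules? The step has a reaction energy between the separate, relaxed molecules of the two sides, in electronic energy at B3LYP-D3(BJ)/def2-SVP in the gas phase that comes to -37.1 kcal/mol. Beside it stands a reaction energy between the separate, relaxed molecules of the two sides, in electronic energy at B3LYP/def2-SVP//B3LYP-D3(BJ)/def2-SVP in the gas phase that comes to -44.8 kcal/mol. The next single point gives a reaction energy between the separate, relaxed molecules of the two sides, in electronic energy at B3LYP-D3(BJ)/def2-TZVP//B3LYP-D3(BJ)/def2-SVP in the gas phase that comes to -38.4 kcal/mol. The remaining two give a reaction energy between the separate, relaxed molecules of the two sides, in electronic energy at ωB97M-V/def2-TZVP//B3LYP-D3(BJ)/def2-SVP in the gas phase that comes to -35.3 kcal/mol and a reaction energy between the separate, relaxed molecules of the two sides, in electronic energy at ωB97X-D/6-311+G(d,p)//B3LYP-D3(BJ)/def2-SVP in the gas phase that comes to -35.3 kcal/mol.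

How far does each barrier stand from the one at the geometry's own level? Take the single points in the same order. For the first, from B3LYP-D3(BJ)/def2-SVP to B3LYP/def2-SVP//B3LYP-D3(BJ)/def2-SVP the barrier, counted from the reactant at its lowest located minimum, moves by 0.3 kcal/mol, which counts as about the same; both barriers are in electronic energy in the gas phase. For the second, from B3LYP-D3(BJ)/def2-SVP to B3LYP-D3(BJ)/def2-TZVP//B3LYP-D3(BJ)/def2-SVP the barrier, counted from the reactant at its lowest located minimum, moves by 0.9 kcal/mol, which counts as about the same; both barriers are in electronic energy in the gas phase. For the third, from B3LYP-D3(BJ)/def2-SVP to ωB97M-V/def2-TZVP//B3LYP-D3(BJ)/def2-SVP the barrier, counted from the reactant at its lowest located minimum, rises by 8.7 kcal/mol; both barriers are in electronic energy in the gas phase. For the fourth, from B3LYP-D3(BJ)/def2-SVP to ωB97X-D/6-311+G(d,p)//B3LYP-D3(BJ)/def2-SVP the barrier, counted from the reactant at its lowest located minimum, rises by 7.0 kcal/mol; both barriers are in electronic energy in the gas phase.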